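A: On seeing `C(C=C(C)C)C[C@]([OH:3])(C)/C=C/C=C(/C=C)C.N1(CCCC1)c1cc[n+:2]([C:6](=O)C(C)C)cc1.[O-:8][C:7](C)=O>>[O:3]([C@](CCC=C(C)C)(/C=C/C=C(\C)C=C)C)[C:6](=O)C(C)C.C[C:7]([OH:8])=O.c1[n:2]ccc(c1)N1CCCC1`, the forecaster expected one event: O3 should attack C6 while O8 of the acetate should take H3 and the pyridine should leave. The forecaster was shown the structures, the bonds that change, the method and the questions, and no number.

B: What would push the barrier up?

A: The forecaster pictured a tight ion pair in the gas phase. It reasoned that the strong charge attraction would stabilise the reactants, and it expected the transition state to pay for partly reorganising them. It thought that the pyrrolidine ring would make the acyl pyridinium less electrophilic. The forecaster argued that a tertiary carbinol carbon meeting a carbonyl beside an isopropyl branch would raise the barrier as well.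

B: And what would pull it down?

A: The forecaster expected general base help from the acetate to lower the barrier considerably. It concluded with one figure for the whole balance.

B: How would the forecaster place the two forming bonds?

A: The forecaster reasoned that bare acetate would be a strong base in the gas phase. It argued that the proton should be advanced toward O8 when O3 reaches bonding distance, since that would make O3 nucleophilic enough to attack. It pictured H3-O8 slightly longer than a normal hydroxyl bond. The forecaster judged that a highly electrophilic carbonyl and a good leaving group would make the transition state fairly early in carbon-oxygen bond formation. It expected O3-C6 to be clearly longer than the final ester bond.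

B: Now the calculation. What exactly is the step?

A: In kind, the step is an acyl transfer from an acyl pyridinium ion to an alcohol, with a carboxylate taking the proton.

B: And the setting?

A: The energies and structures stem from the neural network potential OrbMol v2. The potential stands in for ωB97M-V with def2-TZVPD. Every electronic energy includes a correction from a small network trained on similar steps at the potential's target DFT level. The zero is the path's first minimum, with gas-phase electronic energy; in that minimum the molecules lie together as one complex.

B: How high is the climb?

A: This step has an activation barrier of 14.9 kcal/mol, and the blind guess of 14.0 kcal/mol for the barrier came out 0.9 kcal/mol too low. Only one starting arrangement and conformer of the partners was followed.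

B: And the overall balance?

A: The step comes with a -13.0 kcal/mol reaction energy between the minima at either end, where the products lie together as one complex.

B: Take C6-N2 and O3-H3, the two bonds that break.

A: C6-N2 comes out with a C6-N2 separation of 1.47 Å in the path's first minimum and a C6-N2 distance of 1.54 Å at the saddle. For O3-H3 the optimised structures have O3-H3 measuring 1.01 Å at the reactant end and an O3-H3 distance of 1.22 Å at the saddle point. GFN2-xTB supplied the bond orders, of Wiberg's kind. On that scale the two bonds show a C6-N2 bond order of 0.80 in the transition structure and an O3-H3 bond order of 0.36.

B: What about the acetate?

A: Its oxygen O8 shows an H3-O8 bond order of 0.46 and a C7-O8 bond order of 1.27. The proton's new bond has H3-O8 measuring 0.98 Å in the path's last minimum and an H3-O8 distance of 1.19 Å at the saddle point. The forecast of 1.12 Å for H3-O8 proved 0.07 Å too short.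

B: That leaves the ester bond.

A: O3-C6 has an O3-C6 bond order of 0.32 at the saddle and an O3-C6 distance of 1.36 Å in the path's last minimum. The same pair of atoms shows O3-C6 at 1.97 Å at the saddle. On that distance, the forecast of 1.75 Å for O3-C6 lay 0.22 Å too short. Electronic energies hold no zero-point energy, and a hydrogen moves in this step. Not drawn is a hydrogen bond at the start, from H3 to a carboxylate oxygen of the acetate (one bond from C7). At the end of this path the pyridine has left the carbon; a shallow tetrahedral adduct on the way is not ruled out at the reference level.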